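Which number is "the barrier" of this step, when several can be quoted?

Let us take it slowly, starting from the drawing: `COc1cccc([C:7]([S:1][CH2:8][CH:9]=[CH2:2])=[CH2:5])c1>>COc1cccc([C:7](=[S:1])[CH2:5][CH2:2][CH:9]=[CH2:8])c1`. On the left, C7 carries the aryl ring with its methoxy group in the meta position. C7 is also bonded to S1 and joined by a double bond to the methylene end C5. S1 bears the allyl group through C8, and C9 and C2 complete that chain. Two bonds are drawn as changing outright: C5-C2 forms and S1-C8 breaks. C7-S1 rises to a double bond and C8-C9 rises to a double bond, while C5-C7 drops to a single bond and C9-C2 drops to a single bond. The reacting atoms form a ring of six atoms at the transition state, in a chair.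

The step drawn here, read from left to right, is a Claisen-type [3,3]-sigmatropic rearrangement of an allyl vinyl or allyl aryl ether, sulfide or amine.

From the structures one would expect sulfur to be the key feature. The forecaster reasoned that stretching S1-C8 would be cheap, which should make the transition state easier to reach than in an oxygen analogue. It judged the effect of the meta methoxy group on the barrier to be small. The forecaster argued that the thiocarbonyl pi bond would be weak, so the reaction should release much less energy than in the oxygen case. It expected aryl conjugation of the thioketone to recover a little of that. The forecaster concluded that the step would run downhill.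

Now we fix a reference point: here the level is ωB97M-V/def2-TZVP//B3LYP-D3(BJ)/def2-SVP in the gas phase, energies are told in electronic energy and a barrier is measured from the reactant at its lowest located minimum, save where something else is named. On that footing the calculation gives a barrier of 26.0 kcal/mol above the reactant at its lowest located minimum, in electronic energy at ωB97M-V/def2-TZVP//B3LYP-D3(BJ)/def2-SVP in the gas phase. The blind forecast of 25.0 kcal/mol for the barrier in electronic energy above the reactant at its lowest located minimum at ωB97M-V/def2-TZVP//B3LYP-D3(BJ)/def2-SVP in the gas phase turned out 1.0 kcal/mol too low, which counts as a hit.

Now walk through the kinds of energy. Zero-point energy comes in, and the step shows a barrier of 26.0 kcal/mol above the reactant at its lowest located minimum, in electronic energy with zero-point energy at ωB97M-V/def2-TZVP//B3LYP-D3(BJ)/def2-SVP in the gas phase. Enthalpy comes next, with a barrier of 25.4 kcal/mol above the reactant at its lowest located minimum, in enthalpy at ωB97M-V/def2-TZVP//B3LYP-D3(BJ)/def2-SVP in the gas phase. Free energy follows, with a barrier of 26.8 kcal/mol above the reactant at its lowest located minimum, in free energy (harmonic, 1 atm) at ωB97M-V/def2-TZVP//B3LYP-D3(BJ)/def2-SVP in the gas phase.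

The treatment of low modes after Grimme gives each vibration an entropy between that of a harmonic oscillator and that of a free rotor, the softer vibrations lying closer to the rotor, while zero-point energy and enthalpy stay harmonic. Applied here, it yields a barrier of 26.7 kcal/mol above the reactant at its lowest located minimum, in free energy (low modes after Grimme, 1 atm) at ωB97M-V/def2-TZVP//B3LYP-D3(BJ)/def2-SVP in the gas phase. Moving the standard state brings two further values, a barrier of 26.8 kcal/mol above the reactant at its lowest located minimum, in free energy (harmonic, 1 M) at ωB97M-V/def2-TZVP//B3LYP-D3(BJ)/def2-SVP in the gas phase and a barrier of 26.7 kcal/mol above the reactant at its lowest located minimum, in free energy (low modes after Grimme, 1 M) at ωB97M-V/def2-TZVP//B3LYP-D3(BJ)/def2-SVP in the gas phase.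

Next, keep the geometries and change the method. The barrier in electronic energy above the reactant at its lowest located minimum in the gas phase, always with the saddle point and the minima on both sides as optimised at B3LYP-D3(BJ)/def2-SVP, comes to 19.3 kcal/mol at B3LYP-D3(BJ)/def2-SVP, 23.1 kcal/mol at M06-2X/6-311+G(d,p), 26.4 kcal/mol at ωB97X-D/def2-TZVP and 26.0 kcal/mol at ωB97M-V/def2-TZVP. Taking the steps one at a time, in electronic energy in the gas phase, the change from B3LYP-D3(BJ)/def2-SVP to M06-2X/6-311+G(d,p)//B3LYP-D3(BJ)/def2-SVP raises the barrier, counted from the reactant at its lowest located minimum, by 3.8 kcal/mol. In the same way, in electronic energy in the gas phase, the change from B3LYP-D3(BJ)/def2-SVP to ωB97X-D/def2-TZVP//B3LYP-D3(BJ)/def2-SVP raises the barrier, counted from the reactant at its lowest located minimum, by 7.1 kcal/mol.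

The continuum models come last. Going from the gas phase to a conductor-like polarizable continuum model of acetonitrile at B3LYP-D3(BJ)/def2-SVP, in electronic energy, moves the barrier, counted from the reactant at its lowest located minimum, by 0.9 kcal/mol: the two values count as about the same. With the second model, going from the gas phase to the SMD (solvation model based on density) continuum model of acetonitrile at B3LYP-D3(BJ)/def2-SVP, in electronic energy, lowers the barrier, counted from the reactant at its lowest located minimum, by 1.4 kcal/mol. For the other medium, going from the gas phase to a conductor-like polarizable continuum model of toluene at B3LYP-D3(BJ)/def2-SVP, in electronic energy, moves the barrier, counted from the reactant at its lowest located minimum, by 0.4 kcal/mol: the two values count as about the same. Likewise, going from the gas phase to the SMD (solvation model based on density) continuum model of toluene at B3LYP-D3(BJ)/def2-SVP, in electronic energy, moves the barrier, counted from the reactant at its lowest located minimum, by 1.0 kcal/mol: the two values count as about the same.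

Finally, look at where the step leads. The path has a -2.4 kcal/mol reaction energy between the minima at the two ends of the path, in electronic energy at ωB97M-V/def2-TZVP//B3LYP-D3(BJ)/def2-SVP in the gas phase. The step has a -2.4 kcal/mol reaction energy between the reactant and the product, each at its lowest located minimum, in electronic energy at ωB97M-V/def2-TZVP//B3LYP-D3(BJ)/def2-SVP in the gas phase. The path also shows a -5.2 kcal/mol reaction energy between the minima at the two ends of the path, in electronic energy at B3LYP-D3(BJ)/def2-SVP in the gas phase. The blind forecast of -8.0 kcal/mol for the reaction energy in electronic energy between the reactant and the product, each at its lowest located minimum at ωB97M-V/def2-TZVP//B3LYP-D3(BJ)/def2-SVP in the gas phase turned out 5.6 kcal/mol too low.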